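The bonds to be made and broken are read off the labels of `C=C[C:4]#[N+:1][O-:3].CCN(C)[C:8]#[N:5]>>C=C[c:4]1[n:1][o:3][c:8](N(C)CC)[n:5]1`.

The step drawn here, read from left to right, is a 1,3-dipolar cycloaddition of a nitrile oxide to a nitrile.

What are the two molecules on the left? `C=C[C:4]#[N+:1][O-:3]` is the nitrile oxide: C4 is triply bonded to N1, N1 bears a formal positive charge, and O3, bonded to N1, bears a formal negative charge. `CCN(C)[C:8]#[N:5]` is the nitrile, neutral as drawn, with C8 triply bonded to N5.

What stands on the right? `C=C[c:4]1[n:1][o:3][c:8](N(C)CC)[n:5]1` is one neutral molecule, an oxadiazole, with a ring of five atoms: C4, N1, O3, C8 and N5, in that order around the ring.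

Which bonds are new? Two bonds form: C4-N5 joins the carbon of the nitrile oxide to the nitrogen of the nitrile, and O3-C8 joins the oxygen of the nitrile oxide to the carbon of the nitrile.

Which bonds are gone? No atom leaves its partner. The triple bond of each reactant is gone: C4-N1 and N5-C8 are drawn triple on the left and stand as ring bonds on the right. The formal charges on N1 and O3 are gone as well.

What sits at the reacting atoms? O3 and N5 carry no further group. C4 carries a vinyl group, and C8 carries an amine nitrogen bearing a methyl and an ethyl group.

The energies are electronic, in the gas phase; the two levels differ in how the energy is computed, not in the structures: the geometries are those of B3LYP-D3(BJ)/def2-SVP; reaction energies are differences between the separate, relaxed molecules of the two sides.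

The reaction energy of this step is -60.1 kcal/mol at B3LYP/def2-SVP, -64.9 kcal/mol at B3LYP-D3(BJ)/def2-SVP; the shift is -4.8 kcal/mol.

Within the class, over 66 counted steps, the shift has its median at -4.4 kcal/mol; -5.0 kcal/mol to -3.7 kcal/mol holds eight of ten; among those counted, this step lies inside that span.

As to a further step of the class, take 4.4 kcal/mol off the value at B3LYP/def2-SVP, and the result estimates that step's reaction energy at B3LYP-D3(BJ)/def2-SVP, give or take 0.7 kcal/mol, as far as that span reaches from the median; what the margin covers is the shift's spread among the counted steps, not the error of either level.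

Worked on this step, -60.1 kcal/mol less 4.4 kcal/mol makes -64.5 kcal/mol, against -64.9 kcal/mol at B3LYP-D3(BJ)/def2-SVP; the two values lie 0.4 kcal/mol apart, inside the margin.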